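Let us look at the groups drawn in `C1CC([C@@H:1]([F:7])[CH2:4][SiH3:9])C1>>[F:7][SiH3:9].C1CC([CH:1]=[CH2:4])C1`. C1 carries F7 and the cyclobutane ring, and its neighbour C4 carries the silyl group, with Si9 attached directly to C4. As drawn, from left to right, this step is a four-centre beta-elimination of a 2-substituted ethylsilane. On the board, Si9-F7 forms, while Si9-C4 and C1-F7 break. C4-C1 rises to a double bond.

Before any numbers, let us ask what the structures lead one to expect. One would expect a single passage in which F7 moves from C1 to Si9. The forecaster reasoned that breaking the carbon-fluorine and silicon-carbon bonds should cost a great deal. It reasoned that the new silicon-fluorine bond and carbon-carbon pi bond should return all of that and somewhat more. The forecaster thought that positive charge should build at C1 as the carbon-fluorine bond stretches. It judged that the silyl group and the cyclobutyl substituent should ease that charge. It pictured silicon taking up the fluorine, so that no free ion should form. It expected a step feasible on heating but not facile.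

Now we need a common footing for the energies. Unless something else is named, an energy here is an electronic energy at ωB97M-V/def2-TZVP on geometries from B3LYP-D3(BJ)/def2-SVP in the gas phase, and a barrier is counted from the reactant at its lowest located minimum.

For the height of the saddle point, the calculation finds a barrier in electronic energy above the reactant at its lowest located minimum at ωB97M-V/def2-TZVP//B3LYP-D3(BJ)/def2-SVP in the gas phase that comes to 30.3 kcal/mol. The blind forecast of 34.0 kcal/mol for the barrier in electronic energy above the reactant at its lowest located minimum at ωB97M-V/def2-TZVP//B3LYP-D3(BJ)/def2-SVP in the gas phase was 3.7 kcal/mol too high.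

Let us walk along the kinds of energy from there. First we write down a barrier in electronic energy with zero-point energy above the reactant at its lowest located minimum at ωB97M-V/def2-TZVP//B3LYP-D3(BJ)/def2-SVP in the gas phase that comes to 28.7 kcal/mol. Next on the board goes a barrier in enthalpy above the reactant at its lowest located minimum at ωB97M-V/def2-TZVP//B3LYP-D3(BJ)/def2-SVP in the gas phase that comes to 28.7 kcal/mol.

The free energy of activation is the gap in Gibbs energy between the saddle point and the starting minimum, the quantity that enters the rate. Here we reach a barrier in free energy (harmonic, 1 atm) above the reactant at its lowest located minimum at ωB97M-V/def2-TZVP//B3LYP-D3(BJ)/def2-SVP in the gas phase that comes to 28.7 kcal/mol. For comparison, going from electronic energy to free energy (harmonic, 1 atm) at B3LYP-D3(BJ)/def2-SVP in the gas phase lowers the barrier, counted from the reactant at its lowest located minimum, by 1.6 kcal/mol. Treating the low modes differently, we arrive at a barrier in free energy (low modes after Grimme, 1 atm) above the reactant at its lowest located minimum at ωB97M-V/def2-TZVP//B3LYP-D3(BJ)/def2-SVP in the gas phase that comes to 28.8 kcal/mol. Changing the standard state then gives a barrier in free energy (harmonic, 1 M) above the reactant at its lowest located minimum at ωB97M-V/def2-TZVP//B3LYP-D3(BJ)/def2-SVP in the gas phase that comes to 28.7 kcal/mol and a barrier in free energy (low modes after Grimme, 1 M) above the reactant at its lowest located minimum at ωB97M-V/def2-TZVP//B3LYP-D3(BJ)/def2-SVP in the gas phase that comes to 28.8 kcal/mol.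

Where does the count begin? A second starting point stands on the path itself, and from there we have a barrier in electronic energy above the minimum at the reactant end of the path at ωB97M-V/def2-TZVP//B3LYP-D3(BJ)/def2-SVP in the gas phase that comes to 29.5 kcal/mol.

Now let us see where the step leads. The path ends with a reaction energy of -14.7 kcal/mol in electronic energy between the minima at the two ends of the path at ωB97M-V/def2-TZVP//B3LYP-D3(BJ)/def2-SVP in the gas phase. We also note a reaction energy of -11.5 kcal/mol in electronic energy between the minima at the two ends of the path at B3LYP-D3(BJ)/def2-SVP in the gas phase. The separated products give a reaction energy of -11.0 kcal/mol in electronic energy between the separate, relaxed molecules of the two sides at ωB97M-V/def2-TZVP//B3LYP-D3(BJ)/def2-SVP in the gas phase. As for the overall balance, the blind forecast of -10.0 kcal/mol for the reaction energy in electronic energy between the separate, relaxed molecules of the two sides at ωB97M-V/def2-TZVP//B3LYP-D3(BJ)/def2-SVP in the gas phase was 1.0 kcal/mol too high, which counts as a hit.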